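In the reaction `C[C:1]#[N+:3][N-:7]/[C:6](C)=[N:4]/c1ccc(C(F)(F)F)cc1>>C[c:1]1[n:3][n:7][c:6](C)[n:4]1-c1ccc(C(F)(F)F)cc1`, one bond has to be made, C1-N4, and no bond has to be broken. Three further bonds change their order in the same step: C1-N3, N7-C6 and C6-N4. The reactant is an open chain of five labelled atoms, and reading along it from one end sets out the task. C1 carries a methyl group and is triply bonded to N3. N3 bears a formal positive charge and is joined by a single bond to N7, which bears a formal negative charge. N7 is joined by a single bond to C6, which carries the second methyl group and is double-bonded to N4. N4 carries the phenyl ring, and that ring holds a trifluoromethyl group para to N4. The two ends of the chain are thus C1 and N4, and the new bond joins them, so a ring closes. The product as drawn holds a five-membered ring of two carbons and three nitrogens, a triazole. Reactant and product are isomers: no atom enters or leaves. Written with localised bonds, the ring of the product has two double bonds. C1-N3 drops to a double bond. N7-C6 rises to a double bond. C6-N4 drops to a single bond. C1-N4 is a single bond in the product, and N4 then has three single bonds, to C1, to C6 and to the phenyl ring. The formal charges on N3 and N7 are absent from the product as drawn. Both methyl groups and the phenyl ring stay on the atoms that carry them in the reactant. How high is the barrier to this ring closure?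

No structure was relaxed in a solvent: each number there rests on single points at the gas-phase geometries and is set against the gas phase; energies are electronic, at B3LYP-D3(BJ)/def2-SVP, the barrier counted from the minimum at the reactant end of the path; 0.5 kcal/mol or less counts as about the same. The calculation finds for this ring closure a barrier of 5.5 kcal/mol in the gas phase. The conductor-like model raises the barrier by 0.8 kcal/mol in acetonitrile and raises it by 0.4 kcal/mol in toluene: the second counts as about the same as in the gas phase. SMD raises the barrier by 0.9 kcal/mol in acetonitrile and raises it by 0.6 kcal/mol in toluene. For each solvent the two continuum models, the conductor-like one and SMD, give barriers within 0.5 kcal/mol of each other. The charges are IAO charges. The labelled atoms as drawn are the five atoms of the chain, with C1 and N3 the carbon and nitrogen of the triple bond, N7 the negatively charged nitrogen, C6 the carbon bearing the second methyl group and N4 the nitrogen bearing the phenyl ring; at them C1-N4 forms, N7-C6 rises to a double bond, C1-N3 drops to a double bond and C6-N4 drops to a single bond. Signs aside, the labelled atoms bear about as much charge at the transition state as at the reactant end of the path. Take 100 steps computed alike whose labelled atoms bear about as much charge, signs aside, at the transition state: acetonitrile in the conductor-like model lowers the barrier in 46 of them, leaves it about the same in 36 and raises it in 18; this step is among the 18 with the higher barrier; in SMD acetonitrile raises this step's barrier.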